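As drawn, `C/[N+:7]([CH2-:1])=[CH:5]\C.CO[C:8]#[C:4]C>>CO[C:8]1=[C:4](C)[C@H:5](C)[N:7](C)[CH2:1]1` places a methoxy group on C8 and a methyl group on C4 of the alkyne, a methyl group and a hydrogen on C5 of the ylide, and two hydrogens on its methylene end C1.

As drawn, from left to right, this step is a 1,3-dipolar cycloaddition of an azomethine ylide to an alkyne.

In the ylide `[CH2-:1]/[N+:7](C)=[CH:5]/C`, N7 bears a methyl group and the formal positive charge, C1 bears the formal negative charge, and C5-N7 is drawn as a double bond. In the alkyne `C[C:4]#[C:8]OC`, C4-C8 is the triple bond. The drawing pairs the two molecules in one orientation: C5 meets the methyl-bearing C4, and C1 meets the methoxy-bearing C8. The product `CO[C:8]1=[C:4](C)[C@H:5](C)[N:7](C)[CH2:1]1` is one uncharged molecule, with N7, C1, C8, C4 and C5 in a five-membered ring. Two bonds are new on this side, C5-C4 and C1-C8. No bond is lost outright: C5-N7 drops to a single bond, and C4-C8 drops to a double bond. C5 is a stereocentre in the product, drawn with one configuration.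

For both reaction energies the reactant side's energy is taken off the product side's: a difference between the separate, relaxed molecules of the two sides; the class is one in which two molecules become one; the geometries, the harmonic frequencies and the energies all come from one level, B3LYP-D3(BJ)/def2-SVP in the gas phase. This step has an electronic reaction energy of -94.9 kcal/mol; with zero-point energy it stands at -89.4 kcal/mol: a correction of +5.5 kcal/mol. Every vibration keeps some energy even at absolute zero, its zero-point energy; where two molecules join, part of their translation and rotation turns into new vibrations, which add to the product side's zero-point energy. Over all 22,029 computed steps in which two molecules become one, whatever their class, none larger than 28 non-hydrogen atoms, the middle one of the corrections is +4.5 kcal/mol; four in five stay between +3.4 kcal/mol and +5.6 kcal/mol; where no class is known, add 4.5 kcal/mol to the electronic reaction energy and keep a margin of 1.1 kcal/mol. That count is mostly of cycloadditions, though, and a whole class of any kind can lie outside its margin. In this one class 482 steps are counted: median correction +4.8 kcal/mol, four fifths of them between +4.2 kcal/mol and +5.8 kcal/mol; the step told here stands inside that range. The finer rule puts the reaction energy with zero-point energy of a further step of the class at its electronic reaction energy plus 4.8 kcal/mol, margin 1.0 kcal/mol, as far as that range reaches from the median; the two margins come from how far the corrections scatter; the error of the level itself is in neither. Worked on this step, the rule by the count of molecules gives -90.4 kcal/mol; computed: -89.4 kcal/mol; 1.0 kcal/mol apart, inside the count's margin of 1.1 kcal/mol. With the class known, -94.9 kcal/mol plus 4.8 kcal/mol comes to -90.1 kcal/mol, which leaves 0.7 kcal/mol to the computed -89.4 kcal/mol, inside the class's margin of 1.0 kcal/mol; on this step the class's rule is the closer of the two.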